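How high is the barrier for `C/[CH:2]=[CH:4]/[CH2:3][O:8]/[CH:6]=[CH:1]\c1ccc(C(F)(F)F)cc1>>C[C@@H:2]([CH:4]=[CH2:3])[C@@H:1](c1ccc(C(F)(F)F)cc1)[CH:6]=[O:8]`, and what does its transition state look like?

Let us begin with the forecaster's first thought on seeing these structures. The forecaster pictured the aryl group on C1 and the methyl group on C2 at the two ends of the forming bond.

As drawn, from left to right, this step is a Claisen-type [3,3]-sigmatropic rearrangement of an allyl vinyl or allyl aryl ether, sulfide or amine.

Now read the drawing with me, one bond at a time. C1-C2 forms and O8-C3 breaks. C6-O8 and C3-C4 rise to double bonds, while C1-C6 and C4-C2 drop to single bonds. At the transition state the reacting atoms form a ring of six atoms, and on this path they lie roughly as in the boat form of cyclohexane.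

With that in view, we can follow the reasoning. The forecaster reasoned that the aryl group, with its trifluoromethyl group, would delocalize the partial radical and anionic character developing at C1. It expected this to lower the barrier and to favour a stretched carbon-oxygen bond alongside a long new carbon-carbon bond. The forecaster argued that the methyl group on C2 would also favour bond breaking ahead of bond forming. Its supposed contact with the aryl group in the boat was thought to lengthen the forming bond further, but that premise is probably mistaken, since in this boat each group eclipses a hydrogen. The forecaster judged the boat costlier than the chair because of eclipsing across the ring and a flagpole interaction, which it mistakenly placed between the substituted ends; the boat's flagpole positions are at C4 and C6. The forecaster concluded with an estimate of the barrier and of both bond lengths, and it reasoned that the transition state would be central.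

Now let us turn to the calculation, taking your first question first. What follows is free energy (low modes after Grimme, 1 atm) at ωB97M-V/def2-TZVP on geometries from B3LYP-D3(BJ)/def2-SVP in the gas phase, with each barrier counted from the reactant at its lowest located minimum, wherever nothing else is named. The climb to the boat transition state comes out as a 33.3 kcal/mol barrier in free energy (low modes after Grimme, 1 atm) above the reactant at its lowest located minimum at ωB97M-V/def2-TZVP//B3LYP-D3(BJ)/def2-SVP in the gas phase. The blind forecast of 31.0 kcal/mol for the barrier in free energy (low modes after Grimme, 1 atm) above the reactant at its lowest located minimum at ωB97M-V/def2-TZVP//B3LYP-D3(BJ)/def2-SVP in the gas phase turned out 2.3 kcal/mol too low. Across the whole step there is a reaction energy that comes to -13.3 kcal/mol in free energy (low modes after Grimme, 1 atm) between the reactant and the product, each at its lowest located minimum at ωB97M-V/def2-TZVP//B3LYP-D3(BJ)/def2-SVP in the gas phase.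

Your second question needs the saddle point itself, which carries a single imaginary frequency of 278i cm-1. The path runs in one stage. In that imaginary mode, C1-C2 makes up 35% of the stretching of the two forming and breaking bonds in the imaginary mode, and O8-C3 makes up 65% of the stretching of the two forming and breaking bonds in the imaginary mode.

How long are the two bonds there? Take the carbon-oxygen bond, which starts with an O8-C3 distance of 1.43 Å at the reactant end of the path. The optimised saddle point has an O8-C3 distance of 2.15 Å at the transition state. The forecast of 1.95 Å for O8-C3 turned out 0.20 Å too short. Then take the new carbon-carbon bond, which finishes with a C1-C2 distance of 1.56 Å at the product end of the path. The saddle point has a C1-C2 distance of 2.58 Å at the transition state. The forecast of 2.30 Å for C1-C2 turned out 0.28 Å too short.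

To follow the bonds further, we need one definition. By bond order is meant the Wiberg bond order in the IAO basis, by charge the IAO charge, at B3LYP-D3(BJ)/def2-SVP. The two bonds in question stand at a bond order of 0.22 for C1-C2 at the transition state and a bond order of 0.27 for O8-C3. On the vinyl side the ring shows a bond order of 1.49 for C6-O8 beside a bond order of 1.40 for C1-C6. On the allyl side it shows a bond order of 1.47 for C3-C4 beside a bond order of 1.49 for C4-C2.

How far has each bond come? C1-C2 has covered 23% of the way to its product bond order, and O8-C3 has covered 71% of the way to its product bond order. At the transition state, C1-C2 is less advanced than O8-C3, and along the path O8-C3 changes before C1-C2. The two forming and breaking bonds have made 47% of their change in bond order on average at the transition state, with a synchronicity of 0.49 at the transition state. The blind forecast that the transition state would be central holds: the transition state is central.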